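Two bonds have to break in `COC[n:4]1[n:8][c:9](C)[o:7][c:5]1=O>>COC[N-:4][N+:8]#[C:9]C.O=[C:5]=[O:7]`, C9-O7 and N4-C5, and none has to form between atoms that start unbonded. As drawn, from left to right, this step is a loss of carbon dioxide from a 1,3,4-oxadiazol-2(3H)-one to a nitrile imine. The reactant is a neutral five-membered ring of two nitrogens, one oxygen and two carbons. In this ring, N4 is bonded to N8 and C5, and it carries a methoxymethyl group through that group's methylene carbon. C9 bears a methyl group and is joined to N8 by a double bond and to O7 by a single bond. C5 carries an exocyclic carbonyl oxygen and is singly bonded to O7. One product, `C[C:9]#[N+:8][N-:4]COC`, is an open chain in which the methyl carbon, C9, N8 and N4 stand in a row. Its C9-N8 is drawn as a triple bond, N8 bears a formal positive charge and N4 a formal negative charge, and the chain is neutral overall. The other product, `O=[C:5]=[O:7]`, is carbon dioxide, built from C5, its carbonyl oxygen and O7. In it, C5-O7 rises to a double bond, and C5 has two double bonds to oxygen. By reaction energy is meant the difference between the separate, relaxed molecules of the two sides; electronic energies in the gas phase are used throughout; the two levels differ in how the energy is computed, not in the structures: the geometries are those of B3LYP-D3(BJ)/def2-SVP. From B3LYP-D3(BJ)/def2-SVP to ωB97M-V/def2-TZVP this step's reaction energy goes from 48.7 kcal/mol to 52.7 kcal/mol, a shift of +4.0 kcal/mol. For this class (111 counted steps), the shift has its median at +4.0 kcal/mol; +3.3 kcal/mol to +4.9 kcal/mol holds eight of ten; this step, one of those counted, lies inside that span. For a further step of this class, the reaction energy at ωB97M-V/def2-TZVP is estimated as the one at B3LYP-D3(BJ)/def2-SVP plus 4.0 kcal/mol, usually to within 0.9 kcal/mol (how far that span reaches from its median); the margin tells how well the one level can stand in for the other in this class, not how accurate either is. On this step 48.7 kcal/mol plus 4.0 kcal/mol gives 52.7 kcal/mol, which is the value computed at ωB97M-V/def2-TZVP to the tenth.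

How often such an estimate holds was counted on some computed cases of the class; for further cases it may hold less often.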